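Student: How high is the barrier for moving the hydroperoxy group along this chain, and how does the number depend on the level that is named with it?

Tutor: Let us begin with the structures. In `C/[CH:3]=[CH:7]\[CH:6](N)[O:4]O` the carbon C6 bears an amino group and the hydroperoxy group, which is attached through O4. C6 is joined to C7, and C7 is double-bonded to C3, which bears a methyl group. In `C[CH:3]([O:4]O)/[CH:7]=[CH:6]/N` the hydroperoxy group stands on C3, beside the methyl group, and the amino group now stands on a carbon of the double bond. The bookkeeping can be read off directly. C3-O4 forms. C6-O4 breaks. C7-C3 drops to a single bond, and C6-C7 rises to a double bond. O4 keeps its own oxygen-oxygen bond and its hydroxyl end on both sides of the arrow. At the saddle point the reacting atoms C3, C7, C6 and O4 form a ring of four atoms.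

The saddle point and the minima on both sides of it were optimised at B3LYP-D3(BJ)/def2-SVP; each further level is a single point on those structures. Before any energy, the convention: what follows is electronic energy at B3LYP-D3(BJ)/def2-SVP in the gas phase wherever nothing else is named, with each barrier counted from the minimum at the reactant end of the path.

How high is the climb from the reactant minimum to this four-membered arrangement? For the geometry's own level the calculation finds a barrier in electronic energy above the minimum at the reactant end of the path at B3LYP-D3(BJ)/def2-SVP in the gas phase that comes to 41.8 kcal/mol. And where does the product end lie? The same treatment yields a reaction energy in electronic energy between the minima at the two ends of the path at B3LYP-D3(BJ)/def2-SVP in the gas phase that comes to -1.0 kcal/mol.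

What comes out when the same functional name stands without its added term? The single points give a barrier in electronic energy above the minimum at the reactant end of the path at B3LYP/def2-SVP//B3LYP-D3(BJ)/def2-SVP in the gas phase that comes to 42.3 kcal/mol. Set against the starting level, going from B3LYP-D3(BJ)/def2-SVP to B3LYP/def2-SVP//B3LYP-D3(BJ)/def2-SVP, in electronic energy in the gas phase, moves the barrier, counted from the minimum at the reactant end of the path, by 0.4 kcal/mol, which counts as about the same. The two ends of the path are then separated by a reaction energy in electronic energy between the minima at the two ends of the path at B3LYP/def2-SVP//B3LYP-D3(BJ)/def2-SVP in the gas phase that comes to -1.2 kcal/mol.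

The remaining level differs in both names. Here the answer is a barrier in electronic energy above the minimum at the reactant end of the path at ωB97M-V/def2-TZVP//B3LYP-D3(BJ)/def2-SVP in the gas phase that comes to 48.8 kcal/mol. For the two minima it returns a reaction energy in electronic energy between the minima at the two ends of the path at ωB97M-V/def2-TZVP//B3LYP-D3(BJ)/def2-SVP in the gas phase that comes to 0.4 kcal/mol. As for the difference you asked about, going from B3LYP-D3(BJ)/def2-SVP to ωB97M-V/def2-TZVP//B3LYP-D3(BJ)/def2-SVP, in electronic energy in the gas phase, raises the barrier, counted from the minimum at the reactant end of the path, by 6.9 kcal/mol.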